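`CC(=O)[C@@:1](C)([CH3:5])[S@@:4](C)=[O:9]`

H5-O9 is the bond that forms in the reaction `CC(=O)[C@@:1](C)([CH3:5])[S@@:4](C)=[O:9]>>CC(=O)[C:1](C)=[CH2:5].C[S:4][OH:9]`. H5-C5 and C1-S4 are the bonds that break.

The step drawn here, read from left to right, is a sulfoxide syn elimination.

What is the starting molecule? It is `CC(=O)C(C)(C)[S@@](C)=O`, a single molecule that holds a ketone and a sulfoxide on neighbouring carbons. C1 bears no hydrogen. Its four neighbours are the carbonyl carbon of an acetyl group, a methyl group that takes no part, the methyl carbon C5, and S4. S4 is drawn with a defined configuration and carries a methyl group of its own and O9, which is drawn doubly bonded to it. H5 is one of the three hydrogens on C5.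

How are the reacting atoms connected? They form an open chain of five atoms: O9 on S4, S4 on C1, C1 on C5, C5 on H5. The new bond H5-O9 joins the two ends of that chain.

Which bonds change? One bond forms and two break. H5-C5 breaks, C1-S4 breaks, and H5-O9 forms. C5-C1 rises to a double bond, and S4-O9 drops to a single bond. The acetyl group and both spectator methyl groups are drawn the same on both sides.

What stands on the right? One molecule has become two. The first is `[CH2:5]=[C:1](C)C(C)=O`, whose new feature is the double bond C5-C1: C1 now bears the acetyl group, the methyl group and that double bond, and C5 is a methylene end. The second is `C[S:4][OH:9]`, a sulfenic acid, whose new feature is the H5-O9 bond: O9 now bears the former H5 and S4, and S4 bears its methyl group and O9.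

Both barriers count from the reactant at its lowest located minimum, at B3LYP-D3(BJ)/def2-SVP, with geometries and harmonic frequencies of that level, as an ideal gas at 298.15 K and 1 atm; in this class one molecule passes through the saddle point. The Gibbs free energy of activation is the electronic barrier plus the changes in zero-point energy and thermal enthalpy, plus the entropy term, which is minus the temperature times the change in entropy. In electronic energy 20.3 kcal/mol, in free energy 16.8 kcal/mol: this reaction's correction comes to -3.5 kcal/mol. Four in five of 66 counted reactions of the class show a correction from -4.8 kcal/mol to -3.1 kcal/mol, median -4.0 kcal/mol; here it lies inside that range. Taking 4.0 kcal/mol off the electronic barrier of each of these reactions gave the one in free energy to within 0.9 kcal/mol in at least four cases in five: the margin to keep. Here: 16.3 kcal/mol with the median correction, 16.8 kcal/mol by the calculation: 0.5 kcal/mol apart, inside the margin. On the same geometries the more reliable ωB97M-V/def2-TZVP gives this step an electronic barrier of 33.3 kcal/mol.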